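`COC(=O)[C:5](C)=[N+:2]=[N-:4].C1COC(C[C:8]#[CH:9])O1`

Which carbon of the alkyne `C1COC(C[C:8]#[CH:9])O1` ends up bonded to C5 of the diazo compound `COC(=O)[C:5](C)=[N+:2]=[N-:4]`, and what barrier comes with each choice?

The answer starts from the two structures. In the diazo compound, C5 carries a methyl group and the ester group and is doubly bonded to N2, and N2 is bonded to the terminal nitrogen N4, with a formal positive charge on N2 and a formal negative charge on N4. In the alkyne, C9 is the terminal carbon and bears a hydrogen, while C8 bears a methylene group, and that methylene group links to a ring of five atoms with two oxygens in it. The reacting ends of the diazo compound are C5 and N4, and the reacting ends of the alkyne are C8 and C9. Each end of one molecule must find an end of the other, and that leaves two ways to pair them.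

The substituted carbon at nitrogen path is drawn as `COC(=O)[C:5](C)=[N+:2]=[N-:4].C1COC(C[C:8]#[CH:9])O1>>COC(=O)[C@@:5]1(C)[N:2]=[N:4][C:8](CC2OCCO2)=[CH:9]1`. Here C5-C9 and N4-C8 are the two new bonds. The product `COC(=O)[C@:5]1(C)[CH:9]=[C:8](CC2OCCO2)[N:4]=[N:2]1` has the carbon with the methylene group joined to N4, and the carbon with the hydrogen joined to C5. The substituted carbon at carbon path is drawn as `COC(=O)[C:5](C)=[N+:2]=[N-:4].C1COC(C[C:8]#[CH:9])O1>>COC(=O)[C@@:5]1(C)[N:2]=[N:4][CH:9]=[C:8]1CC1OCCO1`. Here C5-C8 and N4-C9 are the two new bonds. The product `COC(=O)[C@@:5]1(C)[N:2]=[N:4][CH:9]=[C:8]1CC1OCCO1` has the carbon with the methylene group joined to C5, and the carbon with the hydrogen joined to N4. In both products a ring of five atoms holds C5, N2, N4, C8 and C9, C5-N2 drops to a single bond, and C8 and C9 stay joined by a double bond in place of the triple bond. The two products are isomers, with the links from C8 and C9 to the diazo ends swapped.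

Three questions stand open. How far have the new bonds come at each transition state? How high is each barrier? What reaction energy does each path come to?

At each transition state the reacting atoms form a ring of five atoms, and the carbonyl group of the ester on C5 is s-trans in both paths. By bond order is meant the Wiberg bond order in the IAO basis, at B3LYP-D3(BJ)/def2-SVP. Take the substituted carbon at nitrogen path. Its saddle point shows C5-C9 at 2.20 Å and N4-C8 at 2.26 Å at the transition state of the substituted carbon at nitrogen path. As for bond order, C5-C9 has covered 31% of the way to its product bond order, and N4-C8 has covered 26% of the way to its product bond order.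

Now the substituted carbon at carbon path. The optimised structure has C5-C8 at 2.29 Å and N4-C9 at 2.17 Å at the transition state of the substituted carbon at carbon path. In bond order, C5-C8 has covered 28% of the way to its product bond order, and N4-C9 has covered 29% of the way to its product bond order. Which of these two new bonds has come further? N4-C9 and C5-C8 are about equally far along at the transition state of the substituted carbon at carbon path.

Next come the barriers. Unless something else is named, an energy here is an electronic energy at ωB97M-V/def2-TZVP on geometries from B3LYP-D3(BJ)/def2-SVP in the gas phase and a barrier is counted from the separated molecules. Both paths start from the same two molecules. In the calculation, going from the substituted carbon at carbon path to the substituted carbon at nitrogen path raises the barrier in electronic energy above the separated molecules at ωB97M-V/def2-TZVP//B3LYP-D3(BJ)/def2-SVP in the gas phase by 2.1 kcal/mol, from 16.4 kcal/mol to 18.5 kcal/mol. The substituted carbon at carbon path is favoured over the substituted carbon at nitrogen path, of the paths computed.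

The products were drawn as isomers, and the open question on them concerns their reaction energies. The reaction energy in electronic energy between the separate, relaxed molecules of the two sides at ωB97M-V/def2-TZVP//B3LYP-D3(BJ)/def2-SVP in the gas phase on the substituted carbon at carbon path, -50.6 kcal/mol, and that on the substituted carbon at nitrogen path, -50.5 kcal/mol, are about the same. Where do the transition states stand between the separated molecules and the products? The transition state is early in both paths. Last, what do the barriers look like with the method that supplied the geometries? The barrier in electronic energy above the separated molecules at B3LYP-D3(BJ)/def2-SVP in the gas phase on the substituted carbon at carbon path, 10.9 kcal/mol, is lower than that on the substituted carbon at nitrogen path, 13.7 kcal/mol.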